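What bonds change in the step `COC(OC)/[CH:5]=[CH:7]/[CH2:1][CH2:9]/[CH:3]=[CH:2]/C>>COC(OC)[C@@H:5]([C@H:2](C)[CH:3]=[CH2:9])[CH:7]=[CH2:1]`, and what barrier does it have? The ring of atoms in which the bonds change is C5, C7, C1, C9, C3, C2: six reacting atoms at the saddle point, in a chair. As drawn, from left to right, this step is a Cope rearrangement. The reactant is an open chain with two double bonds, C5-C7 and C2-C3, both drawn trans. The methylene carbons C1 and C9 are joined to each other and link these double bonds, C1 on C7 and C9 on C3. At one end of this stretch, C5 bears a dimethoxymethyl group; at the other, C2 bears a methyl group. C2-C5 forms between these two substituted carbons, and C9-C1 breaks. C7-C5 drops to a single bond, as does C2-C3; C1-C7 rises to a double bond, as does C3-C9. In the product, C5 and C2 each bear a new vinyl group, C7 and C1 on C5, C3 and C9 on C2, and each is a stereocentre. In this class one molecule passes through the saddle point; level, geometries and harmonic frequencies: B3LYP-D3(BJ)/def2-SVP, gas phase; both barriers count from the reactant at its lowest located minimum. A barrier with zero-point energy is the electronic barrier plus the change in the energy that vibrations retain at absolute zero. This step has an electronic barrier of 33.7 kcal/mol; with zero-point energy it stands at 33.0 kcal/mol: a correction of -0.7 kcal/mol. Four in five of 506 counted steps of the class show a correction from -1.5 kcal/mol to -0.5 kcal/mol, median -1.1 kcal/mol; this step's correction lies inside that range. With 1.1 kcal/mol taken off, the electronic barrier met the barrier with zero-point energy within 0.6 kcal/mol in at least four of five counted steps; the same serves for a further step of the class. The rule's answer for this step is 32.6 kcal/mol, the calculated barrier 33.0 kcal/mol; they part by 0.4 kcal/mol: inside the margin.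

How often such an estimate holds was counted on some computed cases of the class; for further cases it may hold less often.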